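What happens between these two molecules, and how high is the barrier of this step?

Let us begin with the groups at the reacting atoms, as the drawing gives them: `Fc1ccc([C:9]#[N+:2][CH2-:8])cc1.C[N:5]=[CH2:6]>>C[N:5]1[CH2:8][N:2]=[C:9](c2ccc(F)cc2)[CH2:6]1`. The step drawn here, read from left to right, is a 1,3-dipolar cycloaddition of a nitrile ylide to an imine.

In the ylide, C9 carries a phenyl ring with a fluorine para to it, and a triple bond joins C9 to N2. N2 bears the formal positive charge. Its other neighbour is C8, a methylene end with the formal negative charge. In the imine, C6 is a methylene carbon with two hydrogens, joined by a double bond to N5, and N5 carries a methyl group. The reacting ends of the ylide are C9 and C8, and those of the imine are C6 and N5.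

Two bonds form. C9-C6 joins the carbon with the fluorophenyl group to the methylene carbon of the imine. C8-N5 joins the methylene end of the ylide to the imine nitrogen. C6-N5 drops to a single bond. What is new in the product is a neutral five-membered ring, in which N5 bears three single bonds and C9 bears a double bond to N2.

Measured from the separated molecules, the two barriers share one level, B3LYP-D3(BJ)/def2-SVP, which also gave geometries and harmonic frequencies; each gas counts as ideal, 1 atm, 298.15 K; in this class two molecules meet at the saddle point. The Gibbs free energy of activation is the electronic barrier plus the changes in zero-point energy and thermal enthalpy, plus the entropy term, which is minus the temperature times the change in entropy. A correction of +13.2 kcal/mol leads from this step's barrier of 2.5 kcal/mol in electronic energy to 15.7 kcal/mol in free energy. By itself the entropy term is +12.3 kcal/mol: two molecules that moved freely are one unit at the saddle point, and that motion is now vibration. Four in five of 30 counted steps of the class show a correction from +12.9 kcal/mol to +14.8 kcal/mol, median +13.4 kcal/mol; this step's correction lies inside that range. For a further step of the class: its electronic barrier plus 13.4 kcal/mol, margin 1.4 kcal/mol: enough in at least four of five counted steps. On this step the rule predicts 15.9 kcal/mol, the calculation finds 15.7 kcal/mol, 0.2 kcal/mol away, inside the margin.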